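Start with the groups on the reacting atoms in this drawing: `COC(=O)[C@@:2]12[C@@](C)(Br)C[C@@H:9]([CH:4]=[CH:5]1)[O:1][C:8]2=O>>COC(=O)[C:2]1=[CH:5][CH:4]=[CH:9]C[C@]1(C)Br.O=[C:8]=[O:1]`. C2 carries the ester group, and it is bonded to the lactone carbonyl carbon C8 and to C5. Next to C2 stands the carbon with the methyl group and the bromine. C9 carries the ring oxygen O1, and it is bonded to C4 and to a methylene group. C4 and C5 share the double bond.

The step drawn here, read from left to right, is a retro-Diels-Alder loss of carbon dioxide from the bicyclic adduct of a 2-pyrone and an alkene.

Which bonds must go? C2-C8 breaks and C9-O1 breaks. C5-C4 drops to a single bond, while C2-C5, C4-C9 and O1-C8 each rise to a double bond.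

What would you make of this from the structures alone? The forecaster reasoned that an extrusion of this type would need heating. It thought that the ester on C2 would ease the barrier by conjugating with the forming C2-C5 double bond. It judged that opening the bicyclic cage would ease it further. The reaction should run downhill in electronic energy. The forecaster argued that carbon dioxide would leave as a very stable fragment, that the cage would open and that the product would gain a diene conjugated with the ester.

So how high is the climb? Unless something else is named, an energy here is an electronic energy at ωB97M-V/def2-TZVP on geometries from B3LYP-D3(BJ)/def2-SVP in the gas phase, and a barrier is counted from the reactant at its lowest located minimum. The transition state is s-trans: the carbonyl oxygen of the ester stands on the side of its bond to C2 away from the forming C2-C5 double bond. For this saddle point the calculation arrives at a barrier in electronic energy above the reactant at its lowest located minimum at ωB97M-V/def2-TZVP//B3LYP-D3(BJ)/def2-SVP in the gas phase that comes to 34.5 kcal/mol. On the height itself, the blind forecast of 30.0 kcal/mol for the barrier in electronic energy above the reactant at its lowest located minimum at ωB97M-V/def2-TZVP//B3LYP-D3(BJ)/def2-SVP in the gas phase came out 4.5 kcal/mol too low.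

But is that the only number you could quote? Add zero-point energy and you reach a barrier in electronic energy with zero-point energy above the reactant at its lowest located minimum at ωB97M-V/def2-TZVP//B3LYP-D3(BJ)/def2-SVP in the gas phase that comes to 32.0 kcal/mol. Pass to enthalpy and you have a barrier in enthalpy above the reactant at its lowest located minimum at ωB97M-V/def2-TZVP//B3LYP-D3(BJ)/def2-SVP in the gas phase that comes to 32.4 kcal/mol. Free energy with harmonic modes brings a barrier in free energy (harmonic, 1 atm) above the reactant at its lowest located minimum at ωB97M-V/def2-TZVP//B3LYP-D3(BJ)/def2-SVP in the gas phase that comes to 31.7 kcal/mol. Treat the low modes after Grimme and you get a barrier in free energy (low modes after Grimme, 1 atm) above the reactant at its lowest located minimum at ωB97M-V/def2-TZVP//B3LYP-D3(BJ)/def2-SVP in the gas phase that comes to 31.6 kcal/mol.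

What is left? The standard state of a free energy for dissolved species is the fixed concentration at which each species is counted, in place of a fixed gas pressure. With that standard state, the harmonic treatment shows a barrier in free energy (harmonic, 1 M) above the reactant at its lowest located minimum at ωB97M-V/def2-TZVP//B3LYP-D3(BJ)/def2-SVP in the gas phase that comes to 31.7 kcal/mol. The treatment after Grimme shows a barrier in free energy (low modes after Grimme, 1 M) above the reactant at its lowest located minimum at ωB97M-V/def2-TZVP//B3LYP-D3(BJ)/def2-SVP in the gas phase that comes to 31.6 kcal/mol.

Where does the step lead? The path closes on a reaction energy in electronic energy between the minima at the two ends of the path at ωB97M-V/def2-TZVP//B3LYP-D3(BJ)/def2-SVP in the gas phase that comes to -12.0 kcal/mol. Its ends also show a reaction energy in electronic energy between the minima at the two ends of the path at B3LYP-D3(BJ)/def2-SVP in the gas phase that comes to -17.4 kcal/mol. The separated molecules give a reaction energy in electronic energy between the separate, relaxed molecules of the two sides at ωB97M-V/def2-TZVP//B3LYP-D3(BJ)/def2-SVP in the gas phase that comes to -8.7 kcal/mol. The blind forecast of -15.0 kcal/mol for the reaction energy in electronic energy between the separate, relaxed molecules of the two sides at ωB97M-V/def2-TZVP//B3LYP-D3(BJ)/def2-SVP in the gas phase came out 6.3 kcal/mol too low.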